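`COC(=O)[C:5]1=[C:1](F)[N:6](C)[C:4](=[O:7])[C:10]1=[O:8]`

A: Start with the drawing. The ring has five atoms: N6, C4, C10, C5 and C1. C4 and C10 are both carbonyl carbons, N6 carries a methyl group and C5 carries the ester group.

B: What leaves, and what stays?

A: C4 leaves with O7 as carbon monoxide. N6-C4 and C4-C10 break. N6-C1 rises to a double bond, C5-C1 drops to a single bond, and C10-C5 rises to a double bond in the ketene, while C4-O7 rises to a triple bond in carbon monoxide.

B: And the one change?

A: It is the group on C1: fluoro in `COC(=O)[C:5]1=[C:1](F)[N:6](C)[C:4](=[O:7])[C:10]1=[O:8]`, 2-fluorophenyl in `COC(=O)[C:5]1=[C:1](c2ccccc2F)[N:6](C)[C:4](=[O:7])[C:10]1=[O:8]`. C1 gains and loses no bond as drawn, and it is joined to N6 and C5.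

B: What would one expect from the structures alone?

A: The forecaster reasoned that C1 would carry positive character at the transition state. It expected the aryl ring to delocalize that charge by conjugation. The forecaster thought a lone fluorine would be a weak donor and a strong inductive acceptor. The forecaster concluded that the 2-fluorophenyl member would have the lower barrier. It guessed how wide the gap would be.

B: Barriers are counted from the reactant at its lowest located minimum; unless something else is named they are given in electronic energy, in the gas phase, at ωB97M-V/def2-TZVP//B3LYP-D3(BJ)/def2-SVP. On the ranking of the two members, the blind forecast that the 2-fluorophenyl member would have the lower barrier does not hold: the barrier in electronic energy above the reactant at its lowest located minimum at ωB97M-V/def2-TZVP//B3LYP-D3(BJ)/def2-SVP in the gas phase for the fluoro member, 36.6 kcal/mol, is lower than that for the 2-fluorophenyl member, 42.7 kcal/mol. The blind forecast of 2.5 kcal/mol for the gap by which the 2-fluorophenyl member would lie below the other, both barriers taken in electronic energy above the reactant at its lowest located minimum at ωB97M-V/def2-TZVP//B3LYP-D3(BJ)/def2-SVP in the gas phase, came out 8.6 kcal/mol too large.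

A: In the calculation, the barrier in electronic energy above the reactant at its lowest located minimum at ωB97M-V/def2-TZVP//B3LYP-D3(BJ)/def2-SVP in the gas phase of the fluoro member lies 6.1 kcal/mol below that of the 2-fluorophenyl member.

B: Which bonds do we ask about next?

A: C1 is joined to N6. The bond to ask about is N6-C4, and then C4-C10. Bond orders are Wiberg bond orders in the IAO basis, at B3LYP-D3(BJ)/def2-SVP. The two members are about the same in the mean share of their change in bond order that the two breaking bonds have made, the share of its change in bond order that N6-C4 has made and the synchronicity, all at the transition state.

B: And C4-C10 on its own?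

A: There, the share of its change in bond order that C4-C10 has made at the transition state of the 2-fluorophenyl member, 73%, is larger than that at the transition state of the fluoro member, 67%. Along the path, the transition state is late in both members.

B: What about the end of the step, the ketene and carbon monoxide?

A: The reaction energy in electronic energy between the separate, relaxed molecules of the two sides at ωB97M-V/def2-TZVP//B3LYP-D3(BJ)/def2-SVP in the gas phase for the 2-fluorophenyl member, 28.4 kcal/mol, is higher than that for the fluoro member, 21.6 kcal/mol.

B: And the barriers at the level of the geometries themselves?

A: The barrier in electronic energy above the reactant at its lowest located minimum at B3LYP-D3(BJ)/def2-SVP in the gas phase for the 2-fluorophenyl member, 45.4 kcal/mol, is higher than that for the fluoro member, 38.6 kcal/mol.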